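Notes to self on one exchange step, drawn as `C[NH:6]N.C[CH2:7][N:1]=O>>C[CH3:7].C[N:6](N)[N:1]=O`.

N6 carries a methyl group, an amino group and H6. N1 sits in a nitroso group, double-bonded to oxygen, and its other neighbour is C7. N1 bears no hydrogen. C7 is the methylene end of an ethyl group, and it also bears that group's methyl. On the right-hand side C7 has the former H6 in place of N1, and N6 has N1 in place of H6. The oxygen stays on N1 as drawn, and the methyl and amino groups stay on N6. Two bonds form, C7-H6 and N1-N6. Two bonds break, N6-H6 and C7-N1. The transition state has a ring of four atoms: C7, N1, N6 and H6.

The forecaster reasoned that trading two sigma bonds on main-group atoms in a four-centre array should be costly. It thought that the hydrogen on N6 would be weakly acidic and that C7 would be a poor hydrogen acceptor. It judged that these features would all add to the barrier.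

The forecaster judged N6 a good nucleophile and N1 electrophilic. It reasoned that the cheapest beginning would be attack of N6 on N1 across the nitrogen-oxygen double bond. That attack should push electron density onto oxygen and should bring N1 and N6 toward a bond before anything happened to H6. Once N1 had become roughly tetrahedral, H6 should move from N6 to C7, and C7 should let go of N1 in the same motion. The forecaster concluded that N1-N6 would change first and that C7-H6 would form later with the cleavage of C7-N1. The forecaster pictured a path in two recognisable stages through one transition state. The forecaster assumed that C7 would need the new carbon-hydrogen bond to make up for its departure from N1. It expected a late transition state, with N1-N6 largely made and C7-N1 largely broken.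

Now the calculation. Energies are given in electronic energy at B3LYP-D3(BJ)/def2-SVP in the gas phase, unless something else is named, and a barrier is counted from the complex of the two partners. For the bonds, the charges are IAO charges and the bond orders are of Wiberg's kind, in the IAO basis.

Reading order for later: the start of the stretch, then the saddle point, then the heights, then the sequence. At each point, keep an eye on the lengths and bond orders of the four changing bonds.

Where do the atoms stand near the start of the stretch, and what is the energy there?

At 1% of the stretch of the path in which the bonds change the electronic energy at B3LYP-D3(BJ)/def2-SVP in the gas phase is 7.0 kcal/mol above the complex of the two partners, with C7-H6 at 2.59 Å (bond order 0.00), N1-N6 at 2.13 Å (0.27), N6-H6 at 1.01 Å (0.91), C7-N1 at 1.60 Å (0.92).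

The thing to find next is the top of the path. Where along the stretch does it lie?

The transition state lies at 49% of the stretch of the path in which the bonds change.

And what do the four bonds look like at that top?

At 49% of the stretch of the path in which the bonds change the electronic energy at B3LYP-D3(BJ)/def2-SVP in the gas phase is 45.0 kcal/mol above the complex of the two partners, with C7-H6 at 1.46 Å (bond order 0.36), N1-N6 at 1.97 Å (0.52), N6-H6 at 1.26 Å (0.46), C7-N1 at 2.29 Å (0.34).

The point at 49% of that stretch is not the path's end: its energy stands 64.6 kcal/mol above the minimum at the product end of the path. The step has a reaction energy in electronic energy between the minima at the two ends of the path at B3LYP-D3(BJ)/def2-SVP in the gas phase that comes to -19.6 kcal/mol.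

How high is the climb to the saddle point?

The step comes with a barrier in electronic energy above the complex of the two partners at B3LYP-D3(BJ)/def2-SVP in the gas phase that comes to 45.0 kcal/mol. Right beside it stands a barrier in electronic energy above the complex of the two partners at ωB97M-V/def2-TZVP//B3LYP-D3(BJ)/def2-SVP in the gas phase that comes to 57.3 kcal/mol. The blind forecast of 48.0 kcal/mol for the barrier in electronic energy above the complex of the two partners at B3LYP-D3(BJ)/def2-SVP in the gas phase lies 3.0 kcal/mol over the calculated value.

Which bonds have come how far at the saddle point?

At the transition state, C7-H6 is less advanced than C7-N1, and at the transition state, C7-N1 is further along than N1-N6. At the transition state, C7-N1 is further along than N6-H6, and C7-H6 and N1-N6 are about equally far along at the transition state. For the position of the saddle point, the blind forecast that the transition state would be late does not hold: judged by how far the bond changes have come, the transition state is central.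

What about the sequence of the bonds along the path? For each one, I want the place in the stretch where its change reaches the midway mark.

C7-N1 is half changed at 45% of the stretch of the path in which the bonds change, and N6-H6 is half changed at 49% of that stretch. C7-H6 is half changed at 51% of that stretch, and N1-N6 is half changed at 78% of that stretch. Along the path N6-H6 and C7-H6 change together. Along the path N6-H6 changes before N1-N6, and along the path N1-N6 lags behind C7-N1. On the sequence, the blind forecast that N1-N6 would change before C7-H6 along the path does not hold: along the path N1-N6 lags behind C7-H6.

And the shape of the path as a whole?

The forecast that the path would run in two stages does not hold: the path has a single stage.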